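How high is the barrier of the step `COC(=O)[CH:8]=[N+:4]=[N-:9].O=S(=O)(c1ccc(Cl)cc1)[C:1]#[N:6]>>COC(=O)[C@H:8]1[N:4]=[N:9][N:6]=[C:1]1S(=O)(=O)c1ccc(Cl)cc1`, and how far does the number differ from one level of theory to the next on the same structures?

The ring in which the bonds change has five reacting atoms at the saddle point: C8, N4, N9, N6 and C1. As drawn, from left to right, this step is a 1,3-dipolar cycloaddition of a diazo compound to a cyano group. In the diazo compound `COC(=O)[CH:8]=[N+:4]=[N-:9]`, C8 bears one hydrogen and the ester group and is joined to the chain of N4 and N9. In `[N:6]#[C:1]S(=O)(=O)c1ccc(Cl)cc1`, the cyano group, made up of C1 and N6, stands on the sulfur of a sulfonyl group, and that sulfur also bears a para-chlorophenyl ring. Two bonds form: C8-C1 closes the ring on one side and N9-N6 closes it on the other. C8-N4 drops to a single bond, and C1-N6 drops to a double bond. The product `COC(=O)[C@H:8]1[N:4]=[N:9][N:6]=[C:1]1S(=O)(=O)c1ccc(Cl)cc1` holds a five-membered ring, in which C8 keeps its hydrogen and the ester group and C1 keeps the sulfonyl group. At the saddle point the ester group is s-cis: the oxygen of its carbonyl group stands on the same side of its bond to C8 as the double bond C8-N4.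

The saddle point and the minima on both sides were optimised at B3LYP-D3(BJ)/def2-SVP. Each further level named below is a single point on those structures. What barrier and what reaction energy belong to the level of the structures? What does each further level give for the two quantities, and how large is the shift against the level of the structures?

The setting, unless another is named: electronic energy, B3LYP-D3(BJ)/def2-SVP, the gas phase, with a barrier measured from the separated molecules. The step has a barrier of 5.0 kcal/mol in electronic energy above the separated molecules at B3LYP-D3(BJ)/def2-SVP in the gas phase. Its two sides are separated by a reaction energy that comes to -13.3 kcal/mol in electronic energy between the separate, relaxed molecules of the two sides at B3LYP-D3(BJ)/def2-SVP in the gas phase.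

Two of the single-point levels share a basis set and differ in functional, and they come next. The first of the pair gives the step a barrier of 14.2 kcal/mol in electronic energy above the separated molecules at B3LYP/6-31G(d)//B3LYP-D3(BJ)/def2-SVP in the gas phase. Its two sides are separated by a reaction energy that comes to -7.3 kcal/mol in electronic energy between the separate, relaxed molecules of the two sides at B3LYP/6-31G(d)//B3LYP-D3(BJ)/def2-SVP in the gas phase. In electronic energy in the gas phase, the change from B3LYP-D3(BJ)/def2-SVP to B3LYP/6-31G(d)//B3LYP-D3(BJ)/def2-SVP raises the barrier, counted from the separated molecules, by 9.2 kcal/mol.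

The partner in that pair yields a barrier of 8.7 kcal/mol in electronic energy above the separated molecules at M06-2X/6-31G(d)//B3LYP-D3(BJ)/def2-SVP in the gas phase. For the two sides it yields a reaction energy that comes to -16.4 kcal/mol in electronic energy between the separate, relaxed molecules of the two sides at M06-2X/6-31G(d)//B3LYP-D3(BJ)/def2-SVP in the gas phase. In electronic energy in the gas phase, the change from B3LYP-D3(BJ)/def2-SVP to M06-2X/6-31G(d)//B3LYP-D3(BJ)/def2-SVP raises the barrier, counted from the separated molecules, by 3.7 kcal/mol.

The remaining level keeps the basis set of the optimisation and changes the functional. The step there has a barrier of 8.9 kcal/mol in electronic energy above the separated molecules at ωB97X-D/def2-SVP//B3LYP-D3(BJ)/def2-SVP in the gas phase. Its two sides are separated by a reaction energy that comes to -16.7 kcal/mol in electronic energy between the separate, relaxed molecules of the two sides at ωB97X-D/def2-SVP//B3LYP-D3(BJ)/def2-SVP in the gas phase. In electronic energy in the gas phase, the change from B3LYP-D3(BJ)/def2-SVP to ωB97X-D/def2-SVP//B3LYP-D3(BJ)/def2-SVP raises the barrier, counted from the separated molecules, by 3.9 kcal/mol.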